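`C/[N:7]=[N+:2](\C)[N-:5]C1CC1.Cl[C:1]#[CH:3]>>C[N:7]1[N:2](C)[N:5](C2CC2)[C:1](Cl)=[CH:3]1`

`C/[N:7]=[N+:2](\C)[N-:5]C1CC1.FC(F)(F)[C:1]#[CH:3]>>C[N:7]1[N:2](C)[N:5](C2CC2)[C:1](C(F)(F)F)=[CH:3]1`

Read from left to right, both reactions drawn here are of one class: each is a 1,3-dipolar cycloaddition of an azimine to an alkyne.

The one change between the two structures lies on the alkyne: the chloro member has a chlorine atom on C1, and the trifluoromethyl member has a trifluoromethyl group on that atom, attached through the group's carbon. The other partner is the same azimine in both reactions, a chain of three nitrogen atoms. N7 and N2 each bear a methyl group and are drawn with a double bond between them. N2 carries a formal positive charge, while N5 carries a formal negative charge and bears a cyclopropyl ring. Each alkyne is terminal, with a hydrogen atom on C3 and a triple bond C3-C1. In both reactions two bonds form, N7-C3 and N5-C1. N7-N2 drops to a single bond, and C3-C1 is drawn as a double bond in the product. The changed group stands on a reacting atom: C1 is the carbon at which N5-C1 forms. Each product is a ring of five atoms without formal charges, running N7, N2, N5, C1, C3, with the chloro or trifluoromethyl group on C1 and hydrogen on C3.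

The kind of energy and the medium stay the same throughout: electronic energy, in the gas phase; at 1.0 kcal/mol or less a gap counts as too close to call; both members' barriers are counted from the separated molecules; both levels use one set of geometries, optimised at B3LYP-D3(BJ)/def2-SVP.

The chloro member comes to a barrier of 15.8 kcal/mol at M06-2X/def2-TZVP, the trifluoromethyl member to one of 4.1 kcal/mol, a gap of 11.7 kcal/mol with the trifluoromethyl member as the lower.

At ωB97M-V/def2-TZVP, the chloro member has a barrier of 15.1 kcal/mol and the trifluoromethyl member one of 3.9 kcal/mol; the gap is 11.2 kcal/mol, and the lower barrier is the trifluoromethyl member's.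

The change from M06-2X/def2-TZVP to ωB97M-V/def2-TZVP moves the chloro member's barrier by -0.7 kcal/mol and the trifluoromethyl member's by -0.2 kcal/mol; the gap between the two, counted as the trifluoromethyl member's barrier less the chloro member's, changes from -11.7 kcal/mol to -11.2 kcal/mol, by 0.5 kcal/mol.

Taking the counted pairs of the class together, 570 pairs of 377 reactions, the sizes of the moves have these medians: 1.0 kcal/mol for a barrier, 0.4 kcal/mol for a gap; for eight of ten gaps the move is 0.8 kcal/mol or less; where the gap is called at M06-2X/def2-TZVP, in 402 pairs, the order holds at ωB97M-V/def2-TZVP in 358, turns in none and is too close to call in 44; this pair is one of those counted.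

As for a further pair of this class, the estimate of the gap at ωB97M-V/def2-TZVP is the gap at M06-2X/def2-TZVP, to within 0.8 kcal/mol in eight cases of ten; a barrier by itself moves by 1.0 kcal/mol in the median, at least twice as far as a gap (0.4 kcal/mol); how true either level is lies outside these numbers.

This pair's gap moves by 0.5 kcal/mol, within the allowance of 0.8 kcal/mol; the trifluoromethyl member has the lower barrier at M06-2X/def2-TZVP and at ωB97M-V/def2-TZVP alike: the order holds.

How often such an estimate holds was counted on some computed cases of the class; for further cases it may hold less often.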